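`CC(C)O[CH2:3][C:1]([N-:9][O:5][C:7](C)=O)=[O:4]`

C3-N9 has to form, and C3-C1 and N9-O5 have to break, in the step `CC(C)O[CH2:3][C:1]([N-:9][O:5][C:7](C)=O)=[O:4]>>C[C:7](=O)[O-:5].CC(C)O[CH2:3][N:9]=[C:1]=[O:4]`.

The step drawn here, read from left to right, is a Lossen rearrangement of an O-acyl hydroxamate anion to an isocyanate and a carboxylate ion.

Take nothing here on trust, and read the left side atom by atom. N9 bears the negative charge and stands between C1 and O5. C1 carries O4 and the methylene carbon C3, and C3 carries the isopropoxy group. O5 is joined to C7, the carbonyl carbon of the acetyl group. Now the right side. O5 is still joined to C7 and holds the negative charge in the carboxylate ion. N9 is bonded to C3 and to C1, and C1-N9 rises to a double bond. So C3 is bonded to C1 on the left and to N9 on the right, and N9 is bonded to O5 on the left and to C3 on the right. The drawing leaves open how high the way between the two sides is, where its highest point lies, and in what sequence the bonds move. For those matters only the calculation can speak.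

By bond order is meant the Wiberg bond order in the IAO basis. The level is B3LYP-D3(BJ)/ma-def2-SVP (with p functions on hydrogen) in a conductor-like polarizable continuum model of water and the energies are given in electronic energy, unless something else is named; a barrier is counted from the minimum at the reactant end of the path; the geometries were optimised in that medium too.

Take N9 and its neighbours. How far does N9 stand from C3, and what orders do C3-C1 and N9-O5 carry? At 2% of the stretch of the path in which the bonds change the electronic energy at B3LYP-D3(BJ)/ma-def2-SVP (with p functions on hydrogen) in a conductor-like polarizable continuum model of water is 9.8 kcal/mol above the minimum at the reactant end of the path, with C3-N9 at 2.36 Å (bond order 0.03), C3-C1 at 1.57 Å (0.89), N9-O5 at 1.64 Å (0.79).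

Now the highest point. Where on the stretch does the transition state lie? The transition state comes at 38% of the stretch of the path in which the bonds change. How high must one go to reach it? The climb comes out as a 23.8 kcal/mol barrier in electronic energy above the minimum at the reactant end of the path at B3LYP-D3(BJ)/ma-def2-SVP (with p functions on hydrogen) in a conductor-like polarizable continuum model of water. Beside it stands a 28.8 kcal/mol barrier in electronic energy above the minimum at the reactant end of the path at ωB97M-V/def2-TZVP//B3LYP-D3(BJ)/ma-def2-SVP (with p functions on hydrogen) in a conductor-like polarizable continuum model of water.

And how far have the bonds come there? Judged by how far the bond changes have come at the transition state, 44% on average (under 40% early, over 60% late), the transition state is central; the per cent of the stretch says where it lies on the way, which is another measure. Of the two breaking bonds, which has moved further at that point, C3-C1 or N9-O5? At the transition state, C3-C1 is less advanced than N9-O5.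

Do C3-N9 and N9-O5 change together, or one after the other? Along the path N9-O5 changes before C3-N9. And what of C3-C1 against C3-N9? Along the path C3-N9 lags behind C3-C1. At what points of the stretch do these bonds reach their midpoints? N9-O5 is half changed at 28% of the stretch of the path in which the bonds change, C3-C1 is half changed at 43% of that stretch, and C3-N9 is half changed at 64% of that stretch. The path runs in one stage.

Go past the transition state. Check N9 once more: what remains of N9-O5, and how much of C3-N9 is there? At 50% of the stretch of the path in which the bonds change the electronic energy at B3LYP-D3(BJ)/ma-def2-SVP (with p functions on hydrogen) in a conductor-like polarizable continuum model of water is 20.2 kcal/mol above the minimum at the reactant end of the path, with C3-N9 at 2.07 Å (bond order 0.34), C3-C1 at 1.89 Å (0.35), N9-O5 at 2.27 Å (0.10).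

At 50% of that stretch the path is not yet at its end: the energy there lies 56.4 kcal/mol above the minimum at the product end of the path. For the step as a whole the calculation finds a -36.2 kcal/mol reaction energy in electronic energy between the minima at the two ends of the path at B3LYP-D3(BJ)/ma-def2-SVP (with p functions on hydrogen) in a conductor-like polarizable continuum model of water.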